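Notes to self on one step: one molecule in, one molecule out.

Start at the reactant end of the path, with every bond as drawn: `C/[N:7]=[C:5](\C)[O:2][c:8]1ccccc1C=O>>C[N:7]([C:5](C)=[O:2])[c:8]1ccccc1C=O`. As drawn, from left to right, this step is a Chapman rearrangement.

The reactant is an aryl imidate. Its centre is C5, which carries a methyl group, a double bond to N7 and a single bond to O2. N7 carries a methyl group of its own, so in the reactant the nitrogen has two neighbours: C5 and that methyl carbon. O2 also has two neighbours, C5 and C8, and it links the imidate carbon to the benzene ring. C8 is the ring carbon that holds O2. One ring carbon next to C8 bears an aldehyde group, and the other ring carbon next to C8 bears a hydrogen. Read as a chain, the reacting atoms run C8, O2, C5, N7, with the two ends unconnected in the reactant.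

The product is an amide. Here C5 still carries its methyl group, but now it has a double bond to O2 and a single bond to N7. N7 has three neighbours: C5, its methyl carbon and C8. O2 has one neighbour, C5. The aryl group has moved from oxygen to nitrogen, and the aldehyde group still stands on the ring carbon next to C8, now beside the nitrogen substituent and no longer beside an oxygen.

Reading across the arrow, four bonds change. C8-N7 forms. C8-O2 breaks. O2-C5 rises to a double bond. C5-N7 drops to a single bond. C5 has three neighbours on both sides of the arrow, and they are the same three atoms. C8 has three neighbours on both sides too, but one of them is exchanged: oxygen goes out and nitrogen comes in. Neither structure carries a formal charge. Both sides hold the same atoms, so reactant and product are isomers. The aldehyde group and the two methyl groups stand on neither list of bonds that change. The path to look at therefore runs from the imidate to the amide through the four atoms C8, O2, C5 and N7.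

A bond's progress is the share made of its change in Wiberg bond order from end to end of the path; the energies, electronic, in the gas phase, at B3LYP-D3(BJ)/def2-SVP, count from the minimum at the reactant end of the path. This step's barrier is 31.9 kcal/mol and its reaction energy -17.3 kcal/mol. The saddle point has C8-N7 at 1.76 Å (bond order 0.56) and C8-O2 at 1.56 Å (bond order 0.72). At the saddle point the two forming and breaking bonds have come 43% of their way on the mean; its class, 111 steps computed alike, has a median of 46%, with eight of ten from 45% to 47%: this step lies under the lower end of that span. Halved at the median of their reaction energies, -18.7 kcal/mol, these steps show a median of 46% at the saddle points of the more downhill half and of 46% in the other half: within a point of each other: in this class the two halves do not part; this step is of the less downhill half. Three classes computed alike, in the order of their median reaction energies, each with that median and with the median of how far the bonds have come at its saddle points: 298 steps of the kind a 1,3-dipolar cycloaddition of an azimine to an alkyne: -50.3 kcal/mol, 30%; this step's own class, 111 steps: -18.7 kcal/mol, 46%; 509 steps of the kind a Cope rearrangement: -2.0 kcal/mol, 49%. Eight of ten or more of the steps of this step's class keep within one point of its median; allow for as much on a next step of the class.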